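`C[N:7]1[C@H](C#N)[C@@H:4]1C`

N7-H4 has to form and C4-H4 has to break in the reaction `C[N:7]1[C@H](C#N)[C@@H:4]1C>>C[NH+:7]1[C@H](C#N)[C-:4]1C`. The bonds that change in this step: a hydrogen-nitrogen bond forms and a carbon-hydrogen bond breaks; the members of its class, steps that start from one molecule, drawn from two public data sets and recomputed here, share this pattern. The sorting looks at the changing bonds and at which of them share an atom, at nothing beyond in the molecule; the members hold up to 9 non-hydrogen atoms. The reactant is an aziridine, a three-membered ring built from one nitrogen and two carbons. The ring nitrogen is N7, which holds a methyl group outside the ring and carries no formal charge. C4 is one of the ring carbons, bonded to N7, and it holds a methyl group and H4. The other ring carbon has no label in the drawing; it holds a cyano group and one hydrogen of its own. Both ring carbons are drawn with a defined configuration. H4 stands on C4 in the reactant, and its new partner N7 is a direct ring neighbour of C4, so the hydrogen changes places between two bonded atoms. In the product, N7-H4 is the new bond: N7 now bears the former H4, the methyl group and a formal positive charge, with four bonds in all. C4 now bears a formal negative charge and its methyl group, with no hydrogen left on it, and the drawing gives it no stereo mark. The two formal charges stand on adjacent ring atoms of one molecule with no net charge. In this class one molecule passes through the saddle point; level, geometries and harmonic frequencies: B3LYP-D3(BJ)/def2-SVP; an ideal gas, 298.15 K, 1 atm; barriers count from the minimum at the reactant end of the path. Zero-point energy, thermal enthalpy and entropy all change on the way up; the first two changes, and minus the temperature times the third, make the electronic barrier a free energy of activation. This step's barrier: 79.6 kcal/mol in electronic energy, 75.6 kcal/mol in free energy; the correction is -4.0 kcal/mol. One molecule keeps its translation and nearly all its rotation: the entropy term alone comes to -0.3 kcal/mol. Over 197 counted steps of the class: a median correction of -3.7 kcal/mol, -4.4 kcal/mol to -3.0 kcal/mol for four in five; this step's correction lies inside that range. With 3.7 kcal/mol taken off, the electronic barrier met the barrier in free energy within 0.7 kcal/mol in at least four of five counted steps; the same serves for a further step of the class. Here: 79.6 kcal/mol less 3.7 kcal/mol leaves 75.9 kcal/mol, against 75.6 kcal/mol computed: 0.3 kcal/mol apart, inside the margin.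

How often such an estimate holds was counted on some computed cases of the class; for further cases it may hold less often.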